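The forecaster could see the two drawn structures, the list of bonds that change, and the level and medium of the calculation. No energy, no length and no bond order was at hand. The reactant is `[H]/[N:5]=[CH:7]/[CH:4](O)[C:1]#N` and the product is `N#[C:1][NH:5]/[CH:7]=[CH:4]/O`. In the reactant the cyano carbon C1 is bonded to C4, the carbon that also bears the hydroxyl group. In the product C1 is bonded to N5. Between the two pictures C4-C1 breaks and N5-C1 forms. C7-N5 drops to a single bond, and C4-C7 rises to a double bond. The reacting atoms C1, C4, C7 and N5 make a ring of four atoms at the saddle point.

The forecaster pictured C1 bridging the frame of three atoms and bound in part to both of its ends. It reasoned that the cyano group could carry some negative charge while it shifts, and that the hydroxyl group on C4 would help by feeding electron density into a frame left short of electrons. The forecaster expected the product to lie somewhat below the reactant, so it concluded that the transition state would be central, with bond making and bond breaking in balance. The forecaster reasoned that charge separation with no solvent to soften it should cost energy, and that this should set the height of the barrier. Both partial bonds to C1 were expected to be stretched and close to each other in length, with C4-C1 expected to be the longer of the two.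

Now the saddle point itself. The calculation gives N5-C1 at 1.51 Å and C4-C1 at 1.84 Å at the transition state. Before the bond orders, a word on terms: by bond order is meant the Wiberg bond order in the IAO basis, by charge the IAO charge, at B3LYP-D3(BJ)/def2-SVP on the data set's geometries. At the saddle point the calculation finds N5-C1 with a bond order of 0.85 at the transition state and C4-C1 with a bond order of 0.55. The two bonds of the frame show C4-C7 with a bond order of 1.19 and C7-N5 with a bond order of 1.52. On how far each bond to C1 has changed: N5-C1 has made 76% of its change in bond order, and C4-C1 has made 46% of its change in bond order. On the two of them side by side: at the transition state, C4-C1 is less advanced than N5-C1. As an average, on average the two forming and breaking bonds stand at 61% of their change in bond order at the transition state. The calculation also gives a synchronicity of 0.75 at the transition state. On the question of charge, it puts 0.11 e on C1 at the transition state, -0.01 e on C4 and -0.21 e on N5.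

What remains is the cost of the four-membered ring. For what follows, energies are given in electronic energy at B3LYP-D3/TZVP in the gas phase, unless something else is named, and a barrier is counted from the reactant as the data set optimised it on its own. Bond orders and charges are ours, at B3LYP-D3(BJ)/def2-SVP on the geometries of the RGD1 data set; the energies are that set's own, at B3LYP-D3/TZVP; the set assigned the saddle point to this reaction with a trained classifier, and it reports no path followed from it at a DFT level. The calculation gives a 65.0 kcal/mol barrier in electronic energy at B3LYP-D3/TZVP in the gas phase (above the reactant as the data set optimised it on its own). Between the two sides it gives a 3.2 kcal/mol reaction energy in electronic energy at B3LYP-D3/TZVP in the gas phase (between the molecules of the two sides, each as the data set optimised it on its own). The forecast that the product would lie somewhat below the reactant does not hold at this level: the calculation puts the product higher. For the way back it gives a 61.8 kcal/mol reverse barrier in electronic energy at B3LYP-D3/TZVP in the gas phase (above the product as the data set optimised it on its own).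

The verdicts come item by item. On the new bond to nitrogen: the blind forecast of 1.98 Å for N5-C1 at the transition state came out 0.47 Å too long. On the bond that breaks: the forecast of 2.05 Å for C4-C1 came out 0.21 Å too long. On the position of the saddle point: the blind forecast that the transition state would be central does not hold: the transition state is late. On the height of the barrier: the blind forecast of 36.0 kcal/mol for the barrier in electronic energy at B3LYP-D3/TZVP in the gas phase (above the reactant as the data set optimised it on its own) came out 29.0 kcal/mol too low.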